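`CC[S@@:3](=O)C(F)F.Clc1ccc([C:1](=[O:2])[O:5][OH:8])cc1`

The sulfur atom S3 of `CC[S@@](=O)C(F)F` bears an ethyl group, a difluoromethyl group and one oxygen atom. In `[O:2]=[C:1]([O:5][OH:8])c1ccc(Cl)cc1`, C1 carries the doubly bonded O2, the singly bonded O5 and a benzene ring with a chlorine atom at the position opposite C1; O5 is joined to O8, and O8 holds H8. With the labels in place, the step is drawn as `CC[S@@:3](=O)C(F)F.Clc1ccc([C:1](=[O:2])[O:5][OH:8])cc1>>CC[S@@:3](=O)(C(F)F)=[O:8].Clc1ccc([C:1]([OH:2])=[O:5])cc1`. The step drawn here, read from left to right, is an oxidation of a sulfoxide to a sulfone by a peracid. Read across the arrow, two bonds form, S3-O8 and H8-O2, and two break, O8-H8 and O8-O5. C1-O2 drops to a single bond and O5-C1 rises to a double bond. S3 keeps its ethyl group, its difluoromethyl group and its oxygen atom, and gains O8. The ring and its chlorine atom stay as they are on the way to the carboxylic acid, whose C1 now holds O5 doubly and O2 singly, with the former H8 on O2. Where the transition state lies and in what sequence these bonds change are the open matters.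

Two conventions stand behind what comes next. The bond orders are of Wiberg's kind, in the IAO basis. The level is B3LYP-D3(BJ)/def2-SVP in the gas phase and the energies are given in electronic energy, unless something else is named; a barrier is counted from the complex of the two partners.

The atoms to watch on the way are S3, O8, H8 and O2, with O5 as the atom that O8 has to leave. 25% into the stretch of the path in which the bonds change, the electronic energy at B3LYP-D3(BJ)/def2-SVP in the gas phase stands at 14.3 kcal/mol above the complex of the two partners; S3-O8 is 2.23 Å long (bond order 0.21), H8-O2 is 1.67 Å long (0.12), O8-H8 is 1.00 Å long (0.73), O8-O5 is 1.64 Å long (0.71).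

Where does the transition state lie? The transition state lies at 41% of the stretch of the path in which the bonds change. The climb to this saddle point amounts, in the calculation, to a barrier in electronic energy above the complex of the two partners at B3LYP-D3(BJ)/def2-SVP in the gas phase that comes to 16.1 kcal/mol. Beside it stands a barrier in electronic energy above the complex of the two partners at ωB97M-V/def2-TZVP//B3LYP-D3(BJ)/def2-SVP in the gas phase that comes to 24.8 kcal/mol. How far have the four bonds come at this saddle point, counted as a group? The four forming and breaking bonds have made 25% of their change in bond order at the transition state, on average: by that measure (under 40% early, over 60% late) it is early; where it lies on the way, in per cent of the stretch, is another measure. And how do the new bond to S3 and the old bond to O5 stand against each other at that point? At the transition state, S3-O8 is less advanced than O8-O5.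

The path runs in one stage. Do the bonds change together or one after the other? Along the path O8-O5 changes before S3-O8, and along the path O8-O5 changes before H8-O2. For the transfer of H8, along the path H8-O2 and O8-H8 change together. Where along the stretch does each bond reach the midpoint of its change? O8-O5 is half changed at 43% of the stretch of the path in which the bonds change, and S3-O8 is half changed at 60% of that stretch. For H8, H8-O2 is half changed at 83% of that stretch, and O8-H8 is half changed at 84% of that stretch.

The four labelled bonds S3-O8, H8-O2, O8-H8 and O8-O5 now come up once more. 100% into the stretch of the path in which the bonds change, the electronic energy at B3LYP-D3(BJ)/def2-SVP in the gas phase stands at 27.6 kcal/mol below the complex of the two partners; S3-O8 is 1.61 Å long (bond order 1.02), H8-O2 is 1.01 Å long (0.69), O8-H8 is 1.60 Å long (0.16), O8-O5 is 2.28 Å long (0.03). At 100% of that stretch the path is not yet at its end: the energy there lies 33.2 kcal/mol above the minimum at the product end of the path. The calculation gives a reaction energy of -60.8 kcal/mol in electronic energy between the minima at the two ends of the path at B3LYP-D3(BJ)/def2-SVP in the gas phase. Oxidised sulfur needs a larger basis than def2-SVP. B3LYP-D3(BJ)/def2-SVP puts this step's reaction energy too high: on the same geometries ωB97M-V/def2-TZVP gives -75.3 kcal/mol.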